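In the structures of `C[C:3](=[S:8])[O:6][c:5]1ccccc1C1CC1>>C[C:3]([S:8][c:5]1ccccc1C1CC1)=[O:6]`, C3 carries a methyl group, a double bond to S8 and a single bond to O6, and O6 joins C3 to C5, a carbon of a benzene ring. The reactant is an aryl ester of thioacetic acid, bound through oxygen, with sulfur as the doubly bonded atom. The step drawn here, read from left to right, is a 1,3 shift of an aryl group from oxygen to sulfur in O-aryl thiono compounds.

What stands next to C5 on the ring? One ring neighbour of C5 bears a cyclopropyl group, a three-membered carbon ring attached through one of its carbons. The other ring neighbour of C5 bears a hydrogen atom.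

Which bonds change, and what is new in the product? C5-O6 breaks and C5-S8 forms. O6-C3 rises to a double bond, and C3-S8 drops to a single bond. S8 now bridges C3 and C5, and O6 is a carbonyl oxygen on C3, which gives an aryl ester of thioacetic acid bound through sulfur.

Both barriers are electronic energies in the gas phase, counted from the reactant at its lowest located minimum, on geometries from B3LYP-D3(BJ)/def2-SVP. At B3LYP-D3(BJ)/def2-SVP this step's barrier is 41.8 kcal/mol, at ωB97M-V/def2-TZVP 43.9 kcal/mol: a move by +2.1 kcal/mol. In its class, 253 steps computed alike, the same change comes to +1.6 kcal/mol in the median and to between +1.0 kcal/mol and +2.2 kcal/mol in eight of ten: this step lies inside that span. For a next step computed alike, put the ωB97M-V/def2-TZVP barrier at the B3LYP-D3(BJ)/def2-SVP barrier plus the class's median, allowance 0.6 kcal/mol: it held in eight of ten or more of these steps. Left as it stands, this step's 41.8 kcal/mol at B3LYP-D3(BJ)/def2-SVP lies 2.1 kcal/mol from its barrier at ωB97M-V/def2-TZVP; the sum comes to 43.4 kcal/mol with the median, 0.5 kcal/mol away: within the allowance. This step belongs to the 253 steps counted.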